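A: How high is the barrier when this ruthenium complex hands a hydride to the ketone?

B: Begin with the drawing, a ruthenium pincer dihydride beside a bromothienyl ketone. `Brc1ccc([C:6](C(Cn2ccnc2)Cn2ccnc2)=[O:3])s1.[RuH2:4]<-1<-2(<-[C-]#[O+])<-[P](CC[NH:1]2CC[P]1(C(C)C)C(C)C)(C(C)C)C(C)C>>Brc1ccc([C@H:6](C(Cn2ccnc2)Cn2ccnc2)[O-:3])s1.[RuH+:4]<-1<-2(<-[C-]#[O+])<-[NH:1](CC[P]2(C(C)C)C(C)C)CC[P]1(C(C)C)C(C)C`. The origin of geometries and energies is OrbMol v2, a neural network potential.

A: What sits on the metal?

B: At the start Ru4 carries carbon monoxide and an amine pincer with two diisopropylphosphino arms. Ru4 also carries H4 and a second hydride, and N1 of the pincer carries H1. In the ketone, C6 is bonded to O3, to the bromothienyl ring and to a carbon bearing imidazolylmethyl arms.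

A: And what does the step do?

B: As drawn, the step is a hydride transfer from ruthenium to a carbonyl carbon, which gives an ion pair. As the drawing has it, C6-H4 forms, and Ru4-H4 breaks. The two drawn molecules lie together as a single complex at the start.

A: Was there a forecast for it?

B: The forecaster saw the structures, the type of step, the method and a remark on the start, and no number. The forecaster reasoned that the opposed hydrides weakened each other, which left H4 unusually hydridic and Ru4-H4 easy to break. It judged that the phosphino arms and the amine donor kept the metal rich despite the carbon monoxide. It expected H1 to hold O3 by a hydrogen bond in a bifunctional outer-sphere geometry, and it reasoned that this bond would steady the growing alkoxide, which mattered greatly in the gas phase, where nothing surrounding the ions could pay for charge separation. It judged the ketone fairly electrophilic, thanks to the bromothienyl group and the imidazolylmethyl arms, while it reasoned that the branching at C6 and stabilising contacts from the imidazole arms at the start would raise the barrier slightly. Overall it expected a modest barrier, with a strongly activated hydride set against the cost of separating charge. It placed the saddle point early to central, with C6-H4 still long and Ru4-H4 stretched only a little, reasoning that the ion pair lay uphill or near level, but the inference was mistaken, since by Hammond's postulate that would point to a central to late saddle.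

A: And the calculation?

B: OrbMol v2 imitates ωB97M-V/def2-TZVPD, and a small network trained at this level on like steps corrected the electronic energies. The electronic energies hold no zero-point energy, and a hydrogen moves in this step. The zero is the starting form, with gas-phase electronic energy. This step has a 5.8 kcal/mol barrier. The start is one located arrangement of the partners, in one conformer, which need not be the lowest. End minus start is -0.6 kcal/mol, too little to call one the lower. On the barrier the forecaster named 9.0 kcal/mol, which is 3.2 kcal/mol too high.

A: What does the saddle point look like?

B: Begin with the moving hydride. C6-H4 is 1.68 Å at the saddle, and Ru4-H4 is 1.79 Å at the transition state. For C6-H4 in the transition state the guess was 1.60 Å, 0.08 Å too short. The forecast of 1.85 Å for Ru4-H4 at the saddle turned out 0.06 Å too long. The angle Ru4-H4-C6 measures 148° at the transition state. The amine hydrogen comes next. O3···H1 is 1.77 Å in the transition structure, and N1-H1 is 1.03 Å at the saddle. At the transition state the angle N1-H1-O3 comes to 166°. Two further distances complete the picture, at the carbonyl and at the pincer nitrogen. O3-C6 is 1.25 Å at the transition state, and Ru4-N1 stands at 2.18 Å in the transition structure.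

A: Where do the partners finish?

B: At the end H1 is still on N1 and holds O3, and the two ions lie together as a pair. At the end H4 still bridges to Ru4, though the drawing shows no bond. No bond lengths are given for the start and the end, as too few were checked.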